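What sits at the atoms that react? In the reactant `C[C:5]1(C)[S:1][CH:7]=[CH:3][CH:8]=[C:6]1C1CCC1`, C5 bears two methyl groups and is bonded to S1 and C6, and C6 bears a cyclobutyl group. The product is `C[C:5](C)=[C:6](C1CCC1)/[CH:8]=[CH:3]\[CH:7]=[S:1]`.

The step drawn here, read from left to right, is a six-electron ring opening of a 2H-thiopyran, in which the bond from sulfur to the saturated ring carbon breaks, to an open-chain thiocarbonyl compound with a cis middle double bond.

What kind of molecule stands on each side? The reactant is a six-membered ring of five carbons and one sulfur atom, with two double bonds in the ring. Its ring runs from S1 through C7, C3, C8 and C6 to C5. The product is an open chain with the same atoms in the same sequence, and it has three double bonds.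

Which bonds are gone, and which are new? S1-C5 breaks, and no two atoms that were apart in the reactant become bonded. S1-C7 rises to a double bond, as do C8-C3 and C5-C6. C6-C8 drops to a single bond, and C3-C7 drops to a single bond as well.

What stands at the ends of the new chain? At one end, S1 is the sulfur atom of the thiocarbonyl group, whose carbon C7 bears one hydrogen. At the other end, C5 bears two methyl groups and is doubly bonded to C6. Between them, C3 and C8 each bear one hydrogen.

Reaction energies are differences between the reactant and the product, each at its lowest located minimum; electronic energies in the gas phase are used throughout; both levels are run on one set of geometries, from B3LYP-D3(BJ)/def2-SVP.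

For this step the calculation gives a reaction energy of 14.4 kcal/mol at B3LYP/def2-SVP and of 17.8 kcal/mol at B3LYP-D3(BJ)/def2-SVP, a shift of +3.4 kcal/mol.

Among the 290 steps counted for this class, the shift has its median at +2.7 kcal/mol; +1.4 kcal/mol to +4.0 kcal/mol holds eight of ten; this step is among those counted and lies inside that span.

With a further step of this class in hand, the reaction energy at B3LYP-D3(BJ)/def2-SVP is estimated as the one at B3LYP/def2-SVP plus 2.7 kcal/mol, give or take 1.3 kcal/mol, as far as that span reaches from the median; such a margin covers the move from one level to the other and says nothing of the error left at the second.

On this step: 14.4 kcal/mol plus 2.7 kcal/mol gives 17.1 kcal/mol; the value computed at B3LYP-D3(BJ)/def2-SVP is 17.8 kcal/mol; the difference, 0.7 kcal/mol, is inside the margin.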